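The bonds at issue in `N(C)(c1ccc(cc1)/C=C1\C[N:5](CC2=C1NC(N[C@H]2c1ccc(cc1)N(C)C)=S)C)C.[CH3:4][Br:8]>>c1cc(N(C)C)ccc1/C=C1/C2=C([C@H](c3ccc(cc3)N(C)C)NC(N2)=S)C[N+:5]([CH3:4])(C1)C.[Br-:8]` are N5-C4, which forms, and C4-Br8, which breaks. The change drawn is an SN2 attack on an alkyl halide by a tertiary amine. N5 carries a methyl group and two ring methylene groups; in the product it has four carbon neighbours and bears a formal positive charge, while the bromine appears as bromide with a formal negative charge. C4 is the carbon of the bromomethane, with three hydrogens beside its bromine. The substrate holds four other nitrogen atoms, two in dimethylamino groups and two flanking the thiocarbonyl carbon, and none of them changes its bonds as drawn. The drawing leaves several matters open. What arrangement do N5, C4 and Br8 adopt at the transition state? How long are the two bonds there? How much bonding does each carry, which partner gives electrons, and how high is the step?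

On the arrangement, the computed structure shows N5-C4-Br8 at 175° at the saddle point. Now the lengths. The reactant has C4-Br8 measuring 1.94 Å in the path's first minimum, and the saddle point shows lengths of 1.97 Å for N5-C4 and 2.47 Å for C4-Br8 at the saddle point. On the product side, the computation gives N5-C4 of length 1.50 Å in the path's last minimum. For the bonding on each side of C4, GFN2-xTB yielded charges and Wiberg bond orders. What do the two contacts carry at the saddle point? The computed structure has N5-C4 with a bond order of 0.38 in the transition state and C4-Br8 with a bond order of 0.56. Which partner gives electrons? In the calculation, the substrate has given up charge at the transition state, and the bromomethane has taken up charge at the saddle point. That leaves the height of the step. For this question, numbers mean gas-phase electronic energy, counted from the separate molecules, unless said otherwise. The source of both energies and geometries is a neural network potential named OrbMol v2. The step has a barrier that comes to 16.8 kcal/mol. A single starting conformer underlies the barrier. The potential mimics ωB97M-V in def2-TZVPD.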